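The bonds that have to be broken in `C[C@H]1[C@H]([N+](=O)[O-])[C@@H:9]2[C:5](=O)[O:2][C@H:1]1[CH:4]=[CH:8]2>>O=[C:5]=[O:2].C[C@H]1[C@H]([N+](=O)[O-])[CH:9]=[CH:8][CH:4]=[CH:1]1` are C9-C5 and C1-O2, and no pair of atoms unbonded in the reactant is bonded in the products. As drawn, from left to right, this step is a retro-Diels-Alder loss of carbon dioxide from the bicyclic adduct of a 2-pyrone and an alkene. The reactant `C[C@H]1[C@H]([N+](=O)[O-])[C@H:9]2[CH:8]=[CH:4][C@@H:1]1[O:2][C:5]2=O` is a bicyclic lactone with two bridgehead carbons joined by three bridges of two atoms each. C9 and C1 are these bridgeheads, and each carries one hydrogen. One bridge is the ester unit C5-O2, in which C5 also bears a carbonyl oxygen; C5 is bonded to C9, and O2 to C1. The second bridge is the carbon-carbon double bond between C8 and C4, with C8 on C9 and C4 on C1. The third bridge is a saturated pair of carbons: the one on C9 bears the nitro group, and the one on C1 bears the methyl group. On the product side, C5 and O2 make up carbon dioxide `O=[C:5]=[O:2]`, where C5-O2 rises to a double bond. The other product `C[C@@H]1[CH:1]=[CH:4][CH:8]=[CH:9][C@H]1[N+](=O)[O-]` is a cyclohexadiene, a six-membered carbon ring with the nitro and methyl groups on neighbouring carbons. In it C9-C8 rises to a double bond, C4-C1 rises to a double bond, and C8-C4 drops to a single bond. The comparison is of electronic energies in the gas phase; each reaction energy is taken between the separate, relaxed molecules of the two sides; both levels are run on one set of geometries, from B3LYP-D3(BJ)/def2-SVP. From B3LYP/def2-SVP to B3LYP-D3(BJ)/def2-SVP this step's reaction energy goes from -11.3 kcal/mol to -5.1 kcal/mol, a shift of +6.2 kcal/mol. In this class, with 384 steps counted, the shift has a median of +6.2 kcal/mol, eight of ten from +5.5 kcal/mol to +7.2 kcal/mol; this step, one of those counted, lies inside that span. As to a further step of the class, add 6.2 kcal/mol to its reaction energy at B3LYP/def2-SVP to estimate the one at B3LYP-D3(BJ)/def2-SVP, allowing 1.0 kcal/mol, as far as that span reaches from the median; the margin tells how well the one level can stand in for the other in this class, not how accurate either is. On this step -11.3 kcal/mol plus 6.2 kcal/mol gives -5.1 kcal/mol, which is the value computed at B3LYP-D3(BJ)/def2-SVP to the tenth.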